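Let us put the two rings on the board, `C[C:8]1=[C:3](C)[C@@H:4](C(F)(F)F)[C:7]1=O` and `C[C:8]1=[C:3](C)[C@H:4](c2ccco2)[C:7]1=O`. Each is a four-membered ring with a ketone carbon at C7, a double bond between C8 and C3, a methyl group on each of those two carbons, and one further group on C4. That group on C4 is all that differs: trifluoromethyl in one member, 2-furyl in the other. With labels, the trifluoromethyl member runs `C[C:8]1=[C:3](C)[C@@H:4](C(F)(F)F)[C:7]1=O>>C[C:8](/[C:3](C)=[CH:4]/C(F)(F)F)=[C:7]=O`. Reading the arrow, C7-C4 breaks, C3-C4 rises to a double bond, C8-C3 drops to a single bond and C7-C8 rises to a double bond. We have changed a group on an atom that loses a bond.

What should that change do? The forecaster reasoned that the breaking bond would be electron-rich and that a group turning outward on C4 would mix with it. It expected a pi-donor there to push density into the antibonding combination of that bond and to begin conjugating with the emerging C3-C4 double bond. The forecaster judged that the 2-furyl group would be just such a donor. It argued that the trifluoromethyl group would have no pi system to conjugate and that its inductive withdrawal would pull density out of C4. The forecaster concluded that the 2-furyl member would have the lower barrier, and it guessed a definite size for the gap.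

The level is ωB97M-V/def2-TZVP//B3LYP-D3(BJ)/def2-SVP in the gas phase and the energies are given in electronic energy, unless something else is named; a barrier is counted from the minimum at the reactant end of the path. The blind forecast that the 2-furyl member would have the lower barrier holds: the barrier in electronic energy above the minimum at the reactant end of the path at ωB97M-V/def2-TZVP//B3LYP-D3(BJ)/def2-SVP in the gas phase for the 2-furyl member, 26.6 kcal/mol, is lower than that for the trifluoromethyl member, 29.0 kcal/mol. On the size of the gap, the blind forecast of 5.0 kcal/mol for the gap by which the 2-furyl member would lie below the other, both barriers taken in electronic energy above the minimum at the reactant end of the path at ωB97M-V/def2-TZVP//B3LYP-D3(BJ)/def2-SVP in the gas phase, came out 2.6 kcal/mol too large. From one member to the other, the barrier in electronic energy above the minimum at the reactant end of the path at ωB97M-V/def2-TZVP//B3LYP-D3(BJ)/def2-SVP in the gas phase of the 2-furyl member lies 2.4 kcal/mol below that of the trifluoromethyl member.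

Now we turn to the saddle points themselves, one member beside the other. The varied group stands on C4, and the bond to ask about is the one that C4 shares with C7. The bond orders are of Wiberg's kind, in the IAO basis, at B3LYP-D3(BJ)/def2-SVP. On the board, side by side, C7-C4 at the transition state of the trifluoromethyl member, 2.16 Å, and that bond at the transition state of the 2-furyl member, 2.15 Å, are about the same. Where do the saddle points sit along the path? The transition state is late in both members. And where does each step end? The reaction energy in electronic energy between the minima at the two ends of the path at ωB97M-V/def2-TZVP//B3LYP-D3(BJ)/def2-SVP in the gas phase for the 2-furyl member, 6.0 kcal/mol, is lower than that for the trifluoromethyl member, 8.4 kcal/mol.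

One last pair of barriers is left for the board. The calculation also holds a barrier for the trifluoromethyl member of 26.3 kcal/mol in electronic energy above the minimum at the reactant end of the path at B3LYP-D3(BJ)/def2-SVP in the gas phase. Beside it stands a barrier for the 2-furyl member of 21.2 kcal/mol in electronic energy above the minimum at the reactant end of the path at B3LYP-D3(BJ)/def2-SVP in the gas phase.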